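`CO[C@@H:2]1[CH:6]=[C:8](C(C)C)[C:7]1=O>>CO/[CH:2]=[CH:6]\[C:8](C(C)C)=[C:7]=O`

`COC(=O)O[C:8]1=[CH:6][C@@H:2](OC)[C:7]1=O>>COC(=O)O[C:8](/[CH:6]=[CH:2]\OC)=[C:7]=O`

Each of the two reactions drawn here, read from left to right, is an electrocyclic ring opening of a cyclobutenone to a vinylketene.

The isopropyl member and the methoxycarbonyloxy member share the same reacting frame. Each reactant is a four-membered carbocycle holding one carbon-carbon double bond and one ketone group. The ring runs through C2, C6, C8 and C7: C2 is a stereocentre carrying a hydrogen and the methoxy group, C6 carries a hydrogen, C7 is the carbonyl carbon, and the ring double bond joins C6 and C8. The bond changes as drawn are identical in the two members. C7-C2 breaks and no new bond forms, so the ring opens. C7-C8 rises to a double bond, C6-C2 rises to a double bond, and C8-C6 drops to a single bond. The one group that differs stands on C8: an isopropyl group, bound through carbon, in the isopropyl member, and a methoxycarbonyloxy group, bound through oxygen, in the methoxycarbonyloxy member. C8 lies next to C7, one end of the breaking bond, and it is an end of both C7-C8 and C8-C6. Each product is an open-chain vinylketene: C7 is the ketene carbon, double-bonded to C8 and to its oxygen, and the methoxy group remains on C2, now an alkene carbon.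

The energies in both media rest on the geometries optimised in the gas phase; gaps of 1.0 kcal/mol or less are left uncalled; a barrier means, for both members, the height above the reactant at its lowest located minimum; electronic energy and the level B3LYP-D3(BJ)/def2-SVP apply to every barrier here. The barriers in the gas phase are 34.0 kcal/mol for the isopropyl member and 35.1 kcal/mol for the methoxycarbonyloxy member; the isopropyl member's is the lower by 1.1 kcal/mol. The isopropyl member's barrier stands at 34.2 kcal/mol and the methoxycarbonyloxy member's at 35.5 kcal/mol in a conductor-like polarizable continuum model of toluene; the isopropyl member's is the lower by 1.3 kcal/mol. The barriers move by +0.2 kcal/mol for the isopropyl member and by +0.4 kcal/mol for the methoxycarbonyloxy member between the gas phase and the conductor-like model of toluene; the methoxycarbonyloxy member's barrier less the isopropyl member's makes a gap of +1.1 kcal/mol before the change and of +1.3 kcal/mol after, a move of 0.2 kcal/mol. Taking the counted pairs of the class together, 350 pairs of 307 reactions, the median size of a barrier's move is 0.8 kcal/mol, that of a gap's move 0.2 kcal/mol; 0.4 kcal/mol or less is the move of eight gaps in ten; of the 237 pairs whose gap is called in the gas phase, the order in the conductor-like model of toluene is the same in 224, the reverse in none and too close to call in 13; the count takes in this pair too. With a further pair of the class in view, the gap in the gas phase stands for the gap in the conductor-like model of toluene, give or take 0.4 kcal/mol in eight cases of ten; a barrier by itself moves by 0.8 kcal/mol in the median, at least twice as far as a gap (0.2 kcal/mol); what is counted is what the change of medium does to a pair's gap, not the error of the continuum model. With 0.2 kcal/mol, the move of this pair's gap lies within the allowance of 0.4 kcal/mol; the isopropyl member has the lower barrier in the gas phase and in the conductor-like model of toluene alike: the order holds.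

How often such an estimate holds was counted on some computed cases of the class; for further cases it may hold less often.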